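Take a look at the drawings with me before any number comes in. One molecule is `[CH2-:2]/[N+:6](C)=[CH:3]/C#N`: N6 carries a methyl group, C2 is a methylene end, and C3 bears a cyano group. The other partner is `C/[CH:9]=[CH:4]/C=O` in the formyl member and `C/[CH:9]=[CH:4]/C#N` in the cyano member. In both of them C9 carries a methyl group, and C4 carries the group we vary. Which bonds must form? You draw C3-C9 and C2-C4, and the product is a five-membered ring with one nitrogen in it. The varied group stands right on C4, one of the atoms that takes a new bond.

What would you expect from the structures alone? The forecaster reasoned that the formyl group would draw electron density out of the alkene more strongly than the cyano group. It expected the formyl alkene to have a lower-lying empty orbital and a better match with the other partner. It reasoned that the cyano group on C3 would dampen that partner's nucleophilicity and would compress the differences between the two groups. The forecaster concluded that the formyl member would have the lower barrier, and it judged the size of the gap as well.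

Unless something else is named, an energy here is an electronic energy at ωB97M-V/def2-TZVP on geometries from B3LYP-D3(BJ)/def2-SVP in the gas phase, and a barrier is counted from the separated molecules. Now the two barriers as computed: the blind forecast that the formyl member would have the lower barrier holds: the barrier in electronic energy above the separated molecules at ωB97M-V/def2-TZVP//B3LYP-D3(BJ)/def2-SVP in the gas phase for the cyano member, -2.3 kcal/mol, is higher than that for the formyl member, -4.3 kcal/mol. And the size of the gap? In the calculation, the barrier in electronic energy above the separated molecules at ωB97M-V/def2-TZVP//B3LYP-D3(BJ)/def2-SVP in the gas phase of the cyano member lies 2.0 kcal/mol above that of the formyl member. The blind forecast of 3.0 kcal/mol for the gap by which the formyl member would lie below the other, both barriers taken in electronic energy above the separated molecules at ωB97M-V/def2-TZVP//B3LYP-D3(BJ)/def2-SVP in the gas phase, came out 1.0 kcal/mol too large, which counts as a hit.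

Now open up each transition state. By bond order is meant the Wiberg bond order in the IAO basis, by charge the IAO charge, at B3LYP-D3(BJ)/def2-SVP. The varied group stands on C4. You ask about C2-C4 next. C2-C4 at the transition state of the cyano member, 2.46 Å, is shorter than that bond at the transition state of the formyl member, 2.58 Å. And the other new bond? C3-C9 at the transition state of the formyl member, 2.25 Å, is shorter than that bond at the transition state of the cyano member, 2.30 Å. How do the two new bonds compare inside each member? C2-C4 at the transition state of the formyl member, 2.58 Å, is longer than C3-C9, 2.25 Å, and C2-C4 at the transition state of the cyano member, 2.46 Å, is longer than C3-C9, 2.30 Å. Where on the path do the two saddle points stand? The transition state is early in both members. What about the charges on the reacting carbons? The two members are about the same in the charge on C3, the charge on C2, the charge on C9 and the charge on C4, all at the transition state. And where does each step end? The reaction energy in electronic energy between the separate, relaxed molecules of the two sides at ωB97M-V/def2-TZVP//B3LYP-D3(BJ)/def2-SVP in the gas phase for the formyl member, -60.3 kcal/mol, is higher than that for the cyano member, -61.8 kcal/mol.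

Does the C2-C4 distance at the transition state go along with the barrier here?

In this pair the lower barrier in electronic energy above the separated molecules at ωB97M-V/def2-TZVP//B3LYP-D3(BJ)/def2-SVP in the gas phase goes with the longer C2-C4 distance at the transition state.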